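The question is which bonds each of four rival paths makes from one pair of molecules, how high each barrier stands, and what goes with the barrier.

All four paths start from `C[CH:6]=[N+:5]=[N-:3]` and `COC[C:7]1=[CH:9]CCC1`, and they differ in which atoms meet and in the configuration of the product. In `C[CH:6]=[N+:5]=[N-:3]`, C6 bears the methyl group and is linked through N5 to the terminal N3. In `COC[C:7]1=[CH:9]CCC1`, a ring of five carbon atoms holds the double bond C7-C9; C7 bears the methoxymethyl group and C9 bears a hydrogen.

Path 4 is drawn as `C[CH:6]=[N+:5]=[N-:3].COC[C:7]1=[CH:9]CCC1>>COC[C@@:7]12CCC[C@@H:9]1[C@H:6](C)[N:5]=[N:3]2`. C6-C9 forms and N3-C7 forms in the same step, while C9-C7 drops to a single bond and C6-N5 drops to a single bond. Path 3 makes the same two bonds, and its product `COC[C@@:7]12CCC[C@@H:9]1[C@@H:6](C)[N:5]=[N:3]2` differs from `COC[C@@:7]12CCC[C@@H:9]1[C@H:6](C)[N:5]=[N:3]2` only in the configuration at C6. Paths 1 and 2 pair the atoms the other way round: C6-C7 forms and N3-C9 forms, C7-C9 drops to a single bond, and C6-N5 drops to a single bond. Path 1 leads to `COC[C@@:7]12CCC[C@@H:9]1[N:3]=[N:5][C@@H:6]2C` and path 2 to `COC[C@:7]12CCC[C@H:9]1[N:3]=[N:5][C@@H:6]2C`; these two are drawn alike at C6 and differ in configuration at C7 and at C9. In every product a new ring of five atoms, C6, N5, N3, C7 and C9, shares C7-C9 with the old carbon ring, and N3 and N5 remain doubly bonded.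

Three questions stand open. Does the choice of partner for C7 and C9 show up in the barrier? Does the configuration of the product show up in it? And does the barrier go along with the reaction energy?

Each path passes through one transition state in which the reacting atoms form a ring of five atoms. How long are the two new bonds there? Path 4 shows C6-C9 at 2.29 Å and N3-C7 at 2.29 Å at the transition state of path 4. Path 2 shows C6-C7 at 2.31 Å and N3-C9 at 2.24 Å at the transition state of path 2. Path 1 shows C6-C7 at 2.30 Å and N3-C9 at 2.25 Å at the transition state of path 1. Path 3 shows C6-C9 at 2.26 Å and N3-C7 at 2.33 Å at the transition state of path 3.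

By bond order is meant the Wiberg bond order in the IAO basis, by charge the IAO charge, at B3LYP-D3(BJ)/def2-SVP. How far have the bonds come at these points? At the transition state of path 2, C6-C7 and N3-C9 are about equally far along. Likewise, at the transition state of path 1, C6-C7 and N3-C9 are about equally far along. The transition state is early in all four paths.

What charge do the two carbons of the ring double bond carry, each meeting a different partner from one pairing to the other? Path 4 has -0.16 e on C9 at the transition state of path 4 and -0.03 e on C7. Path 1 has -0.16 e on C9 at the transition state of path 1 and -0.04 e on C7.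

How high does each saddle point stand above the starting pair? The level is ωB97M-V/def2-TZVP//B3LYP-D3(BJ)/def2-SVP in the gas phase, the energies are given in electronic energy and a barrier is counted from the separated molecules, unless something else is named. Path 4 has a 14.1 kcal/mol barrier in electronic energy above the separated molecules at ωB97M-V/def2-TZVP//B3LYP-D3(BJ)/def2-SVP in the gas phase on path 4. Path 2 has a 15.5 kcal/mol barrier in electronic energy above the separated molecules at ωB97M-V/def2-TZVP//B3LYP-D3(BJ)/def2-SVP in the gas phase on path 2. Path 1 has a 14.6 kcal/mol barrier in electronic energy above the separated molecules at ωB97M-V/def2-TZVP//B3LYP-D3(BJ)/def2-SVP in the gas phase on path 1. Path 3 has a 13.5 kcal/mol barrier in electronic energy above the separated molecules at ωB97M-V/def2-TZVP//B3LYP-D3(BJ)/def2-SVP in the gas phase on path 3.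

For the two paths that differ at C6 alone, the barrier in electronic energy above the separated molecules at ωB97M-V/def2-TZVP//B3LYP-D3(BJ)/def2-SVP in the gas phase of path 3 and that of path 4 lie 0.6 kcal/mol apart, which counts as about the same. Path 3 and path 4 lie too close to name a winner. Turning to the other pairing of atoms, going from path 3 to path 2 raises the barrier in electronic energy above the separated molecules at ωB97M-V/def2-TZVP//B3LYP-D3(BJ)/def2-SVP in the gas phase by 2.0 kcal/mol, from 13.5 kcal/mol to 15.5 kcal/mol. Set beside path 1, going from path 3 to path 1 raises the barrier in electronic energy above the separated molecules at ωB97M-V/def2-TZVP//B3LYP-D3(BJ)/def2-SVP in the gas phase by 1.1 kcal/mol, from 13.5 kcal/mol to 14.6 kcal/mol. Within that pairing, the barrier in electronic energy above the separated molecules at ωB97M-V/def2-TZVP//B3LYP-D3(BJ)/def2-SVP in the gas phase on path 2, 15.5 kcal/mol, and that on path 1, 14.6 kcal/mol, are about the same. The series spans a range of 2.0 kcal/mol between the lowest and the highest value of the barrier in electronic energy above the separated molecules at ωB97M-V/def2-TZVP//B3LYP-D3(BJ)/def2-SVP in the gas phase in the series.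

Turning to the products of the four paths, in rising order of the reaction energy in electronic energy between the separate, relaxed molecules of the two sides at ωB97M-V/def2-TZVP//B3LYP-D3(BJ)/def2-SVP in the gas phase: path 3, -45.8 kcal/mol; path 4, -44.7 kcal/mol; path 1, -43.2 kcal/mol, and path 2, -42.7 kcal/mol, about the same. Does the reaction energy go along with the barrier here?

Among the four paths, in every pair that differs in both, the lower barrier in electronic energy above the separated molecules at ωB97M-V/def2-TZVP//B3LYP-D3(BJ)/def2-SVP in the gas phase goes with the lower reaction energy between the separate, relaxed molecules of the two sides.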